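Bonds to make and break in `COCN1[CH2:6][CH:4]=[CH:3][CH2:5]1>>COCn1[cH:6][cH:4][cH:3][cH:5]1.[H][H]`: H6-H5 forms, H6-C6 breaks, C5-H5 breaks. As drawn, from left to right, this step is a loss of dihydrogen from a five-membered ring (a 1,4-elimination across the ring).

The reactant, `COCN1[CH2:6][CH:4]=[CH:3][CH2:5]1`, is a five-membered ring of one nitrogen and four carbons. Going round from the nitrogen: C6, C4, C3, C5, then back to the nitrogen. C6 and C5 are the two methylene carbons of the ring, and both are bonded directly to the nitrogen. C4 and C3 are the two alkene carbons between them, each with one hydrogen, joined by the ring's one double bond. The nitrogen carries no hydrogen; its third substituent is a methoxymethyl group, a chain of methylene, oxygen and methyl, and none of the bonds in that chain changes. The two hydrogens that leave start on different carbons: H6 on C6, H5 on C5. Each of those carbons has a second hydrogen, which stays where it is. H6 and H5 have no bond between them in the reactant, and H6-H5 is the one new bond of the step.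

The ring's carbon framework changes its bonding as well. C6-C4 rises to a double bond, C3-C5 rises to a double bond, and C4-C3 drops to a single bond. The product `COCn1[cH:6][cH:4][cH:3][cH:5]1` is a pyrrole, a five-membered ring with two carbon-carbon double bonds, in which C6 and C5 now bear one hydrogen each. The other product, `[H][H]`, is dihydrogen, made of H6 and H5.

Both barriers are electronic energies in the gas phase, counted from the reactant at its lowest located minimum, on geometries from B3LYP-D3(BJ)/def2-SVP. +2.0 kcal/mol: by so much this step's barrier moves from B3LYP-D3(BJ)/def2-SVP, 47.8 kcal/mol, to ωB97M-V/def2-TZVP, 49.8 kcal/mol. Its class, 149 steps computed alike, has a median of +2.8 kcal/mol for that change, with eight of ten from +2.2 kcal/mol to +3.6 kcal/mol: this step lies under the lower end of that span. What to allow for on a next step of this class computed alike: 0.8 kcal/mol around the barrier at B3LYP-D3(BJ)/def2-SVP with the class's median added, as in eight of ten or more of these steps. For this step too the sum came within the allowance: 50.6 kcal/mol, 0.8 kcal/mol from its barrier at ωB97M-V/def2-TZVP.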